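In `C[C:2](Cl)=[C:6]=O`, C2 carries a methyl group and a chlorine atom and is joined by a double bond to C6, the central carbon of this ketene, which in turn holds an oxygen. In `FC(F)(F)C=[C:5]=[O:4]`, C5 is the central carbon, joined by double bonds to O4 and to a carbon that carries one hydrogen and the trifluoromethyl group. Each partner therefore brings a carbon with two double bonds to the step: C6 on one side, C5 on the other.

The step drawn here, read from left to right, is a [2+2] cycloaddition of two ketenes to a 4-alkylidene beta-lactone (the diketene type).

The product, `C[C@@:2]1(Cl)[C:6](=O)[O:4]/[C:5]1=C\C(F)(F)F`, holds a four-membered ring of three carbons and one oxygen. Going round that ring one meets C2, C6, O4 and C5. Read against the reactants, the drawing says which bonds change. Two bonds form: C2-C5 joins the carbon with the methyl group and the chlorine atom to the central carbon of the other ketene, and C6-O4 joins the remaining central carbon to the oxygen of the partner with the trifluoromethyl group. In the ring these two new bonds stand opposite each other. C2-C6 drops to a single bond, and C5-O4 drops to a single bond. C6 keeps its own oxygen as a carbonyl group, and C5 keeps its double bond to the carbon with the trifluoromethyl group, which now stands outside the ring. Both oxygen atoms of the reactants stay in the product, one inside the ring as O4 and one outside it on C6.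

Two things are open. Where on the path does the transition state lie? And do C2-C5 and C6-O4 change together, or one after the other?

By bond order is meant the Wiberg bond order in the IAO basis, and each new bond is followed here by that number and by its length. Barriers are counted from the complex of the two partners; unless something else is named they are given in electronic energy, in the gas phase, at B3LYP-D3(BJ)/def2-SVP.

The atoms to watch are the two pairs C2 and C5, C6 and O4. At 1% of the stretch of the path in which the bonds change the electronic energy at B3LYP-D3(BJ)/def2-SVP in the gas phase is 8.4 kcal/mol above the complex of the two partners, with C2-C5 at 2.44 Å (bond order 0.09), C6-O4 at 2.80 Å (0.02).

The next thing to look at is the top of the energy profile. The transition state carries a barrier in electronic energy above the complex of the two partners at B3LYP-D3(BJ)/def2-SVP in the gas phase that comes to 18.4 kcal/mol. Beside it stands a barrier in electronic energy above the complex of the two partners at ωB97M-V/def2-TZVP//B3LYP-D3(BJ)/def2-SVP in the gas phase that comes to 18.5 kcal/mol. The transition state comes at 36% of the stretch of the path in which the bonds change, and judged by how far the bond changes have come, the transition state is early.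

Now the two new bonds, read against each other. Along the path the bonds change in one stage, and along the path C6-O4 lags behind C2-C5. C2-C5 is half changed at 31% of the stretch of the path in which the bonds change, and C6-O4 is half changed at 69% of that stretch. At the transition state, C6-O4 is less advanced than C2-C5.

The remaining place to look is the close of the stretch, at the two ring bonds. At 98% of the stretch of the path in which the bonds change the electronic energy at B3LYP-D3(BJ)/def2-SVP in the gas phase is 12.2 kcal/mol below the complex of the two partners, with C2-C5 at 1.51 Å (bond order 0.95), C6-O4 at 1.45 Å (0.89). At 98% of that stretch the path is not yet at its end: the energy there lies 13.9 kcal/mol above the minimum at the product end of the path. The whole path carries a reaction energy in electronic energy between the minima at the two ends of the path at B3LYP-D3(BJ)/def2-SVP in the gas phase that comes to -26.1 kcal/mol.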